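Which bonds must be made and broken in `C[C:6]#[CH:8].C[Si](C)(C)C[S:9][OH:4]>>C[Si](C)(C)C[S@:9]([C:6](C)=[CH2:8])=[O:4]`? As drawn, from left to right, this step is a syn addition of a sulfenic acid to an alkyne over five centres, giving the vinyl sulfoxide. You make C8-H4 and C6-S9, and you break O4-H4. What are the partners? The alkyne is propyne, `[CH:8]#[C:6]C`: C6 carries the methyl group, and C8 is the terminal carbon with its own hydrogen. The acid is `C[Si](C)(C)C[S:9][OH:4]`: S9 is bonded to O4 and to the methylene carbon of a trimethylsilylmethyl group, and O4 carries H4. Where does H4 end up? It passes from O4 to C8, which then carries two hydrogens as a terminal methylene end. What becomes of S9? In the product, `[CH2:8]=[C:6](C)[S@:9](=[O:4])C[Si](C)(C)C`, it is bonded to O4, the methylene carbon and C6, and it is drawn as a stereocentre with one configuration. O4, now bare of hydrogen, is drawn with a double bond to S9. C6 carries S9, the methyl group and a double bond to C8, where propyne has the C8-C6 triple bond. One level serves throughout, B3LYP-D3(BJ)/def2-SVP, and the energies are electronic; as its zero a barrier has the separated molecules; a solvent model enters by single points alone, on the geometries optimised in the gas phase. This step's barrier stands at 6.6 kcal/mol in the gas phase and at 8.4 kcal/mol in a conductor-like polarizable continuum model of toluene; that makes a shift of +1.8 kcal/mol. In the class as counted, 338 steps, the median of the shifts is +1.8 kcal/mol, and +1.4 kcal/mol to +2.1 kcal/mol is the span of eight in ten; this step belongs to those counted and lies within that span. As for a further step of this class, the class's rule gives that step's barrier in the conductor-like model of toluene as the one in the gas phase plus 1.8 kcal/mol; the margin that goes with the estimate is 0.4 kcal/mol, the farthest that the span runs from its median; what the margin covers is the shift's spread among the counted steps, not a model's error. For the step at hand, 6.6 kcal/mol plus 1.8 kcal/mol gives 8.4 kcal/mol, the very value computed in the conductor-like model of toluene, to the tenth; the barrier in the gas phase, left as it is, lies 1.8 kcal/mol from the value computed in the conductor-like model of toluene.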